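In `C/[CH:2]=[CH:3]/[CH2:4][CH2:6]/[CH:5]=[CH:1]/c1ccccn1>>C[C@@H:2]([CH:3]=[CH2:4])[C@@H:1](c1ccccn1)[CH:5]=[CH2:6]`, a methyl group sits on C2 and a six-membered nitrogen ring sits on C1, attached through the ring carbon next to its nitrogen. C2 and C1 stand at the two ends of a line of six labelled carbons: C2, C3, C4, C6, C5, C1. The bonds C2-C3 and C5-C1 are drawn as double bonds, both trans, and C3 and C5 each carry one hydrogen. C4 and C6 are methylene carbons joined by a single bond, and that bond is the one link between the two alkene units. The double bond C5-C1 is attached directly to the nitrogen ring. Two double bonds held apart by two saturated carbons mark this step as a Cope rearrangement. The two substituted ends meet, so C2-C1 forms, and C4-C6 breaks. C3-C4 rises to a double bond and C6-C5 rises to a double bond. C2-C3 and C5-C1 each drop to a single bond. One bond forms, one breaks, and no atom enters or leaves. C4 and C6 end up as the terminal methylene carbons of two vinyl groups in `[CH2:6]=[CH:5][C@H:1](c1ccccn1)[C@@H:2](C)[CH:3]=[CH2:4]`, one on C2 and one on C1. C1 now holds the nitrogen ring, a hydrogen, a vinyl group and C2. C2 holds the methyl group, a hydrogen, the other vinyl group and C1. These two neighbouring carbons are stereocentres as drawn. The product again has two double bonds held apart by two saturated carbons, now C2 and C1, and neither double bond is attached directly to the nitrogen ring. In the calculation the saddle point between these two structures is a chair: the reacting atoms form a ring of six atoms. Energies are electronic, at B3LYP-D3(BJ)/def2-SVP; the barrier is counted from the minimum at the reactant end of the path; each number in a solvent rests on single points at the gas-phase geometries and is set against the gas phase; 0.5 kcal/mol or less counts as about the same. The calculation gives this rearrangement a barrier of 33.1 kcal/mol in the gas phase. In the conductor-like model acetonitrile raises the barrier by 0.5 kcal/mol and toluene raises it by 0.3 kcal/mol: both count as about the same as in the gas phase. In SMD acetonitrile raises the barrier by 1.6 kcal/mol and toluene raises it by 1.5 kcal/mol. For toluene SMD leaves the barrier 1.2 kcal/mol above the conductor-like model's, the larger of the two gaps between the models. The charges are IAO charges. The labelled atoms are the six chain carbons as drawn, with C1 bearing the nitrogen ring and C2 the methyl group, and at them C2-C1 forms, C4-C6 breaks, C3-C4 and C6-C5 rise to double bonds, and C2-C3 and C5-C1 drop to single bonds. The labelled atoms bear about as much charge, whatever its sign, at the transition state as at the reactant end of the path. Take 100 steps computed alike whose labelled atoms bear about as much charge, signs aside, at the transition state: acetonitrile in the conductor-like model lowers the barrier in 51 of them, leaves it about the same in 33 and raises it in 16; this step is among the 33 with about the same barrier; in SMD acetonitrile raises this step's barrier.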